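The first thing the eye goes to in `O=[N+]([O-])c1ccc(-c2ccc(-[c:5]3[o:8][c:3](=O)[s:1][n:7]3)s2)cc1>>O=[C:3]=[O:8].O=[N+]([O-])c1ccc(-c2ccc([C:5]#[N+:7][S-:1])s2)cc1` is the five-membered ring on the left. The forecaster thought that this ring would split on its own, with its electrons simply shifting around it until two fragments came apart. The step drawn here, read from left to right, is a loss of carbon dioxide from a 1,3,4-oxathiazol-2-one to a nitrile sulfide.

Reading the drawing atom by atom, the ring runs C5, O8, C3, S1, N7 and back to C5. C3 carries the carbonyl oxygen. C5 carries a thiophene ring, and that ring in turn carries a nitrophenyl group. The bonds that must break are C5-O8 and S1-C3. C3 then leaves with both of its oxygens as carbon dioxide, and C3-O8 rises to a double bond. C5, N7 and S1 stay on the thiophene ring as a chain, with C5-N7 drawn triple.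

The forecaster judged that the two breaking bonds would differ. It reasoned that S1-C3 would be the long, soft bond of the two, and that the carbonyl carbon should readily take on extra double bond character from O8 as the sulfur left. It thought that C5-O8 would be the shorter bond, tied to the growth of triple bond character between C5 and N7. The forecaster expected S1-C3 to be clearly more stretched than C5-O8 at the transition state.

The forecaster reasoned that the conjugated group on C5 would share charge with that carbon as the nitrile developed, and that this would ease the climb somewhat. It expected the main driving force to be the formation of carbon dioxide, and it thought that the loosening of the ring would trim the barrier a little further. The forecaster assumed that the reaction would be close to even in free energy. It concluded that the transition state should sit central on the path, with both bonds partly broken and carbon dioxide not yet linear.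

Now the optimised structures. The drawn ring has a C5-O8 distance of 1.37 Å at the reactant end of the path and an S1-C3 distance of 1.80 Å. The ring then opens up to a C5-O8 distance of 2.03 Å at the transition state. The forecast of 1.90 Å for C5-O8 is 0.13 Å shorter than the calculated value and counts as a hit. On the sulfur side, the calculation arrives at an S1-C3 distance of 2.21 Å. The forecast of 2.30 Å for S1-C3 is 0.09 Å longer than the calculated value and counts as a hit. Even so, the guess that S1-C3 would be clearly more stretched does not hold: it is still the longer bond, but C5-O8 has lengthened more.

Next, how far has each bond come? Charges are IAO charges and bond orders are Wiberg bond orders in the IAO basis, at B3LYP-D3(BJ)/def2-SVP. The breaking bonds stand at C5-O8 with a bond order of 0.28 at the transition state and S1-C3 with a bond order of 0.51. Inside the two departing fragments sit C5-N7 with a bond order of 2.18 and C3-O8 with a bond order of 1.55. C5-O8 has made 73% of its change in bond order, and S1-C3 has made 51% of its change in bond order. On average the two breaking bonds stand at 62% of their change in bond order. The blind forecast that the transition state would be central does not hold: this is a late transition state. On the sequence, along the path C5-O8 changes before S1-C3, and along the path the bonds change in one stage.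

The atoms of the ring tell their part as well. The sulfur starts with a charge of 0.36 e on S1 at the reactant end of the path and comes to a charge of 0.11 e on S1 at the transition state. At the ring oxygen the pair is a charge of -0.30 e on O8 at the reactant end of the path and a charge of -0.43 e on O8 at the transition state. At the carbonyl carbon the pair is a charge of 0.37 e on C3 at the reactant end of the path and a charge of 0.52 e on C3 at the transition state.

That leaves the energy of the step. Energies are given in free energy (harmonic, 1 M) at ωB97M-V/def2-TZVP//B3LYP-D3(BJ)/def2-SVP in the gas phase, unless something else is named, and a barrier is counted from the minimum at the reactant end of the path. For the whole step, the calculation arrives at a reaction energy in free energy (harmonic, 1 M) between the minima at the two ends of the path at ωB97M-V/def2-TZVP//B3LYP-D3(BJ)/def2-SVP in the gas phase that comes to 12.3 kcal/mol. At this level and between these minima, the step is more uphill than the nearly even balance that the forecaster assumed. For the climb itself, the calculation gives a barrier of 39.4 kcal/mol in free energy (harmonic, 1 M) above the minimum at the reactant end of the path at ωB97M-V/def2-TZVP//B3LYP-D3(BJ)/def2-SVP in the gas phase. The blind forecast of 31.0 kcal/mol for the barrier in free energy (harmonic, 1 M) above the minimum at the reactant end of the path at ωB97M-V/def2-TZVP//B3LYP-D3(BJ)/def2-SVP in the gas phase lies 8.4 kcal/mol under the calculated value.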